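We begin with the forecaster's first thought, and with the drawing that prompts it: `C/[C:9]([CH3:3])=[CH:2]/[CH:6]=[N:7]/c1cccc(C(F)F)c1>>C[C:9](=[CH2:3])/[CH:2]=[CH:6]\[NH:7]c1cccc(C(F)F)c1`. The forecaster reasoned that H3 would have to bridge two atoms lying far apart in the open chain.

As drawn, from left to right, this step is a [1,5] sigmatropic shift of hydrogen from a methyl group, cis to the imine carbon and facing the lone pair of nitrogen, to the nitrogen of a 1-azadiene, giving a dienamine.

Let us walk along the drawing with our fingers. C9 carries two methyl groups, and C3 is the one holding H3. From C3 the chain runs through C9, C2 and C6 to N7, and N7 carries an aryl ring with a difluoromethyl group on it. H3-C3 breaks and H3-N7 forms. Along the chain, C3-C9 rises to a double bond, C9-C2 drops to a single bond, C2-C6 rises to a double bond and C6-N7 drops to a single bond.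

Now we return to the forecaster's line of thought. The forecaster reasoned further that the chain would have to fold into a near-planar ring. The forecaster thought that both demands would cost enthalpy. It argued that the nitrogen end should ease the cost a little. The lone pair should help to accept the hydrogen, and the new nitrogen-hydrogen bond should be strong. The forecaster judged that the aryl group would slightly weaken the basicity of nitrogen and push the barrier up a little. It concluded with one figure for the barrier.

The forecaster expected the product to sit close to the reactant in enthalpy, a little uphill. It reasoned that a carbon-nitrogen double bond should be favoured over the enamine arrangement. It inferred that the transition state should be central, with the hydrogen shared between carbon and nitrogen. It expected the breaking bond to be stretched and the forming bond to be still long, and it guessed a length for each.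

Now we open the calculation. The saddle point it locates has a single imaginary frequency of 1812i cm-1, and the path runs in one stage. We look next at what the hydrogen does in that vibration. H3-N7 makes up 52% of the stretching of the two forming and breaking bonds in the imaginary mode, and H3-C3 makes up 48% of the stretching of the two forming and breaking bonds in the imaginary mode.

We take the two bonds to H3 one by one on the board. The reactant end shows H3-C3 at 1.10 Å at the reactant end of the path, and the transition state then has H3-C3 at 1.40 Å at the transition state. The forecast of 1.40 Å for H3-C3 came out exactly right, which counts as a hit. Across on the nitrogen side, the transition state has H3-N7 at 1.32 Å. The forecast of 1.32 Å for H3-N7 came out exactly right, which counts as a hit. The path closes with H3-N7 at 1.02 Å at the product end of the path.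

Now the question of height, and we fix the convention for it: unless something else is named, an energy here is an enthalpy at ωB97M-V/def2-TZVP on geometries from B3LYP-D3(BJ)/def2-SVP in the gas phase and a barrier is counted from the reactant at its lowest located minimum. How high is the climb? One set of structures, the saddle point and the minima on both sides as optimised at B3LYP-D3(BJ)/def2-SVP, gives a barrier in enthalpy above the reactant at its lowest located minimum in the gas phase of 22.2 kcal/mol at B3LYP-D3(BJ)/def2-SVP, 23.3 kcal/mol at B3LYP-D3(BJ)/def2-TZVP, 25.2 kcal/mol at M06-2X/6-311+G(d,p), 20.3 kcal/mol at PBE0-D3(BJ)/def2-SVP and 25.7 kcal/mol at ωB97M-V/def2-TZVP. The blind forecast of 33.0 kcal/mol for the barrier in enthalpy above the reactant at its lowest located minimum at ωB97M-V/def2-TZVP//B3LYP-D3(BJ)/def2-SVP in the gas phase came out 7.3 kcal/mol too high. Across the whole step the calculation has a reaction energy that comes to 4.8 kcal/mol between the reactant and the product, each at its lowest located minimum, in enthalpy at ωB97M-V/def2-TZVP//B3LYP-D3(BJ)/def2-SVP in the gas phase.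

We still have to ask how far each bond has come, and we need the language for it: the charges are IAO charges and the bond orders are of Wiberg's kind, in the IAO basis, at B3LYP-D3(BJ)/def2-SVP. We stay at the saddle point for a moment. The moving hydrogen has a bond order of 0.44 for H3-N7 at the transition state and a bond order of 0.44 for H3-C3. Along the chain we find a bond order of 1.33 for C3-C9 and a bond order of 1.38 for C2-C6. The other two chain bonds have a bond order of 1.42 for C9-C2 and a bond order of 1.47 for C6-N7.

We write the charges in pairs on the board, each atom with its two values. H3 has a charge of 0.16 e on H3 at the reactant end of the path and then a charge of 0.22 e on H3 at the transition state. C3 has a charge of -0.39 e on C3 at the reactant end of the path and then a charge of -0.46 e on C3 at the transition state. N7 has a charge of -0.28 e on N7 at the reactant end of the path and then a charge of -0.25 e on N7 at the transition state.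

Now the progress of the two bonds to the moving hydrogen. H3-N7 stands at 50% of its change in bond order, and H3-C3 stands at 53% of its change in bond order. On average the two forming and breaking bonds stand at 52% of their change in bond order, and the calculation adds a synchronicity of 0.97 at the transition state. At the transition state, H3-C3 and H3-N7 are about equally far along. The blind forecast that the transition state would be central holds: this is a central transition state.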